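Student: When somebody quotes the barrier for this rearrangement, which number do they mean?

Tutor: Look at the molecule before any number. The reactant `CC/[CH:2]=[CH:9]/[O:4][CH2:3][CH:5]=[CH2:7]` is an ether whose oxygen O4 joins two unsaturated pieces. On one side O4 is bonded to C9, which is doubly bonded to C2, and C2 carries an ethyl group. On the other side O4 is bonded to the methylene carbon C3, next comes C5, and C5 is doubly bonded to the terminal methylene C7, which carries hydrogens alone. In the product `CC[C@@H:2]([CH2:7][CH:5]=[CH2:3])[CH:9]=[O:4]` C2 is a carbon with four single bonds and C9 belongs to an aldehyde. The bond C2-C7 forms and O4-C3 breaks. C9-O4 rises to a double bond, as does C3-C5. C2-C9 drops to a single bond, and so does C5-C7. The reacting atoms make a ring of six atoms at the saddle point, in the boat shape.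

Before the calculation, a forecaster saw only these structures. The forecaster reasoned that the ethyl group on C2 would add something to the climb of the unsubstituted parent system. It thought that the boat shape should cost a further penalty against a chair through eclipsing around the ring and poorer orbital alignment of the two allylic fragments. For the reaction energy, the forecaster argued that trading an alkene pi bond for the stronger carbonyl pi bond should release energy.

Now a convention is needed: barriers are counted from the reactant at its lowest located minimum; unless something else is named they are given in electronic energy, in the gas phase, at ωB97M-V/def2-TZVP//B3LYP-D3(BJ)/def2-SVP. For this boat saddle point the calculation finds a 37.4 kcal/mol barrier in electronic energy above the reactant at its lowest located minimum at ωB97M-V/def2-TZVP//B3LYP-D3(BJ)/def2-SVP in the gas phase. On the height of the climb, the blind forecast of 34.0 kcal/mol for the barrier in electronic energy above the reactant at its lowest located minimum at ωB97M-V/def2-TZVP//B3LYP-D3(BJ)/def2-SVP in the gas phase lies 3.4 kcal/mol under the calculated value. The two sides of the equation are separated by a -17.7 kcal/mol reaction energy in electronic energy between the separate, relaxed molecules of the two sides at ωB97M-V/def2-TZVP//B3LYP-D3(BJ)/def2-SVP in the gas phase. The blind forecast of -18.0 kcal/mol for the reaction energy in electronic energy between the separate, relaxed molecules of the two sides at ωB97M-V/def2-TZVP//B3LYP-D3(BJ)/def2-SVP in the gas phase lies 0.3 kcal/mol under the calculated value and counts as a hit.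

Your question really starts here, with the same geometries and other levels of theory: on the geometries optimised at B3LYP-D3(BJ)/def2-SVP, the saddle point's and those of the minima on both sides, the barrier in electronic energy above the reactant at its lowest located minimum in the gas phase comes to 31.2 kcal/mol at B3LYP-D3(BJ)/def2-SVP, 32.5 kcal/mol at B3LYP/6-31G(d), 38.5 kcal/mol at M06-2X/6-31G(d), 38.6 kcal/mol at ωB97X-D/def2-SVP and 37.4 kcal/mol at ωB97M-V/def2-TZVP. Each can be set against the geometry's own level. To begin, in electronic energy in the gas phase, the change from B3LYP-D3(BJ)/def2-SVP to B3LYP/6-31G(d)//B3LYP-D3(BJ)/def2-SVP raises the barrier, counted from the reactant at its lowest located minimum, by 1.3 kcal/mol. Next, in electronic energy in the gas phase, the change from B3LYP-D3(BJ)/def2-SVP to M06-2X/6-31G(d)//B3LYP-D3(BJ)/def2-SVP raises the barrier, counted from the reactant at its lowest located minimum, by 7.3 kcal/mol. Likewise, in electronic energy in the gas phase, the change from B3LYP-D3(BJ)/def2-SVP to ωB97X-D/def2-SVP//B3LYP-D3(BJ)/def2-SVP raises the barrier, counted from the reactant at its lowest located minimum, by 7.3 kcal/mol.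

The medium comes at the end. For the polar solvent, going from the gas phase to a conductor-like polarizable continuum model of acetonitrile at B3LYP-D3(BJ)/def2-SVP, in electronic energy, lowers the barrier, counted from the reactant at its lowest located minimum, by 1.5 kcal/mol. With the other model of that solvent, going from the gas phase to the SMD (solvation model based on density) continuum model of acetonitrile at B3LYP-D3(BJ)/def2-SVP, in electronic energy, lowers the barrier, counted from the reactant at its lowest located minimum, by 1.1 kcal/mol. Turning to toluene, going from the gas phase to a conductor-like polarizable continuum model of toluene at B3LYP-D3(BJ)/def2-SVP, in electronic energy, moves the barrier, counted from the reactant at its lowest located minimum, by 0.8 kcal/mol, which counts as about the same. Finally, going from the gas phase to the SMD (solvation model based on density) continuum model of toluene at B3LYP-D3(BJ)/def2-SVP, in electronic energy, moves the barrier, counted from the reactant at its lowest located minimum, by 0.7 kcal/mol, which counts as about the same.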